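The ring partner `O=c1o[cH:3][cH:6][cH:4][c:8]1F` is a six-membered ring that holds one ring oxygen and a carbonyl carbon next to it. C8 sits beside that carbonyl carbon and bears the fluorine; C3 sits at the other side of the ring, bonded to the ring oxygen, and bears a hydrogen. Between them run C4 and C6, each with one hydrogen, and the four carbons make up a chain of two double bonds as drawn. The other partner `C[Si](C)(C)[C:7]#[CH:2]` is an alkyne: C7 carries the trimethylsilyl group, C2 carries a hydrogen.

In the product `C[Si](C)(C)[C:7]1=[CH:2][C@H:3]2OC(=O)[C@:8]1(F)[CH:4]=[CH:6]2` the alkyne spans the two ends of that chain. C8-C7 forms, which puts the silyl-bearing carbon next to the fluorine-bearing carbon, and C3-C2 forms at the oxygen-bound end. C7-C2 drops to a double bond. Within the former ring, C8-C4 drops to a single bond, C6-C3 drops to a single bond, and C4-C6 rises to a double bond. The ester linkage stays in place and bridges C3 and C8, so the product is bicyclic, with C8 now bound to four different neighbours.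

The saddle point of this step and the minima on both sides of it were optimised at B3LYP-D3(BJ)/def2-SVP in the gas phase. Each further level enters as a single point on those structures. How high is the barrier, and how does the number depend on the level named with it? What does a change of basis set do, and what does a change to another level altogether do? As a convention, energies are given in electronic energy at B3LYP-D3(BJ)/def2-SVP in the gas phase, unless something else is named, and a barrier is counted from the separated molecules.

The shifts come before the barriers. With the other basis set of like size, going from B3LYP-D3(BJ)/def2-SVP to B3LYP-D3(BJ)/6-31G(d)//B3LYP-D3(BJ)/def2-SVP, in electronic energy in the gas phase, moves the barrier, counted from the separated molecules, by 0.5 kcal/mol, which counts as about the same. With the triple-zeta basis, going from B3LYP-D3(BJ)/def2-SVP to B3LYP-D3(BJ)/def2-TZVP//B3LYP-D3(BJ)/def2-SVP, in electronic energy in the gas phase, raises the barrier, counted from the separated molecules, by 5.4 kcal/mol. For the remaining level, going from B3LYP-D3(BJ)/def2-SVP to M06-2X/def2-TZVP//B3LYP-D3(BJ)/def2-SVP, in electronic energy in the gas phase, raises the barrier, counted from the separated molecules, by 6.9 kcal/mol.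

The barriers themselves are taken in the same order of levels. At the geometry's own level the calculation finds a barrier in electronic energy above the separated molecules at B3LYP-D3(BJ)/def2-SVP in the gas phase that comes to 12.7 kcal/mol. The single point that comes next yields a barrier in electronic energy above the separated molecules at B3LYP-D3(BJ)/6-31G(d)//B3LYP-D3(BJ)/def2-SVP in the gas phase that comes to 12.1 kcal/mol. The third entry is a barrier in electronic energy above the separated molecules at B3LYP-D3(BJ)/def2-TZVP//B3LYP-D3(BJ)/def2-SVP in the gas phase that comes to 18.1 kcal/mol. The fourth is a barrier in electronic energy above the separated molecules at M06-2X/def2-TZVP//B3LYP-D3(BJ)/def2-SVP in the gas phase that comes to 19.6 kcal/mol.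

The energy of the bicyclic product relative to the two partners is a separate question. The optimised structures give a -36.2 kcal/mol reaction energy in electronic energy between the separate, relaxed molecules of the two sides at B3LYP-D3(BJ)/def2-SVP in the gas phase. Next stands a -36.5 kcal/mol reaction energy in electronic energy between the separate, relaxed molecules of the two sides at B3LYP-D3(BJ)/6-31G(d)//B3LYP-D3(BJ)/def2-SVP in the gas phase. Then comes a -27.7 kcal/mol reaction energy in electronic energy between the separate, relaxed molecules of the two sides at B3LYP-D3(BJ)/def2-TZVP//B3LYP-D3(BJ)/def2-SVP in the gas phase. The series closes with a -31.9 kcal/mol reaction energy in electronic energy between the separate, relaxed molecules of the two sides at M06-2X/def2-TZVP//B3LYP-D3(BJ)/def2-SVP in the gas phase.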